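Question: for the rearrangement `C=C1O[C:8]2(O)[CH2:4][C:6]12[OH:7]>>C=C1O[C:8](O)([OH:7])[C:6]1=[CH2:4]`, how high is the barrier at the level of its geometries, and what do the other levels give on those geometries?

Answer. Read the reactant `C=C1O[C:8]2(O)[CH2:4][C:6]12[OH:7]` as drawn. C8, C4 and C6 make up a three-membered ring. Its edge between C6 and C8 belongs also to a four-membered ring, which holds one oxygen and one further carbon. C8 bears a hydroxyl group and is bonded to the ring oxygen. C6 bears the hydroxyl oxygen O7 and sits next to the ring carbon that carries an exocyclic methylene group. C4 is a methylene carbon. In the product `C=C1O[C:8](O)([OH:7])[C:6]1=[CH2:4]` the three-membered ring is gone. C8-C4 breaks and C6-O7 breaks, while C8-O7 forms, so the hydroxyl group has moved from C6 to the neighbouring C8, which now carries two hydroxyl groups. C6-C4 rises to a double bond, giving a second exocyclic methylene group on the ring that holds the oxygen. At the saddle point the reacting atoms C8, O7, C6 and C4 form a ring of four atoms.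

What does this exchange of bonds cost, and what energy separates the two ends of the path? One convention comes before any value: energies are given in electronic energy at B3LYP-D3(BJ)/def2-SVP in the gas phase, unless something else is named, and a barrier is counted from the minimum at the reactant end of the path. At the geometry's own level the calculation finds a barrier of 52.6 kcal/mol in electronic energy above the minimum at the reactant end of the path at B3LYP-D3(BJ)/def2-SVP in the gas phase. The two minima are separated by a reaction energy in electronic energy between the minima at the two ends of the path at B3LYP-D3(BJ)/def2-SVP in the gas phase that comes to -29.0 kcal/mol.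

What does the dispersion term contribute here? With it left out, the single points yield a barrier of 52.6 kcal/mol in electronic energy above the minimum at the reactant end of the path at B3LYP/def2-SVP//B3LYP-D3(BJ)/def2-SVP in the gas phase. Put as a shift, at B3LYP-D3(BJ)/def2-SVP, in electronic energy, the D3(BJ) dispersion term moves the barrier, counted from the minimum at the reactant end of the path, by 0.0 kcal/mol, which counts as about the same. The accompanying value for the two ends is a reaction energy in electronic energy between the minima at the two ends of the path at B3LYP/def2-SVP//B3LYP-D3(BJ)/def2-SVP in the gas phase that comes to -28.7 kcal/mol.

Next come the two levels with the other basis set. One of them has a barrier of 59.0 kcal/mol in electronic energy above the minimum at the reactant end of the path at M06-2X/def2-TZVP//B3LYP-D3(BJ)/def2-SVP in the gas phase. As a shift, set against B3LYP-D3(BJ)/def2-SVP, M06-2X/def2-TZVP//B3LYP-D3(BJ)/def2-SVP raises the barrier, counted from the minimum at the reactant end of the path, by 6.4 kcal/mol, both in electronic energy in the gas phase. Beside it stands a reaction energy in electronic energy between the minima at the two ends of the path at M06-2X/def2-TZVP//B3LYP-D3(BJ)/def2-SVP in the gas phase that comes to -25.1 kcal/mol.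

The remaining level returns a barrier of 55.0 kcal/mol in electronic energy above the minimum at the reactant end of the path at ωB97M-V/def2-TZVP//B3LYP-D3(BJ)/def2-SVP in the gas phase. For the two ends it has a reaction energy in electronic energy between the minima at the two ends of the path at ωB97M-V/def2-TZVP//B3LYP-D3(BJ)/def2-SVP in the gas phase that comes to -26.6 kcal/mol. As for its shift, set against B3LYP-D3(BJ)/def2-SVP, ωB97M-V/def2-TZVP//B3LYP-D3(BJ)/def2-SVP raises the barrier, counted from the minimum at the reactant end of the path, by 2.4 kcal/mol, both in electronic energy in the gas phase.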